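In the reaction `C/[N:6]=[N+:7](\C)[N-:1]C(=O)CC#N.N#CC[C:4]#[CH:9]>>C[N:6]1[N:7](C)[N:1](C(=O)CC#N)[C:4](CC#N)=[CH:9]1`, a methyl group sits on N6 and another on N7, an acyl group sits on N1, a cyanomethyl group sits on C4, and a hydrogen sits on C9. The step drawn here, read from left to right, is a 1,3-dipolar cycloaddition of an azimine to an alkyne. One reactant is an open chain of three nitrogens, N6, N7 and N1. N6 is doubly bonded to N7, N7 bears a positive formal charge, and N1 bears a negative formal charge. The acyl group is attached to N1 through its carbonyl carbon, and a methylene group links that carbonyl carbon to a cyano group. The other reactant is a terminal alkyne in which C4 and C9 share a triple bond, and the methylene group on C4 carries the second cyano group. Two bonds form, N6-C9 and N1-C4, and each joins an end of the nitrogen chain to an end of the alkyne. The new N6-C9 bond links the methyl-bearing nitrogen to the carbon that bears hydrogen. The new N1-C4 bond links the acylated nitrogen to the carbon that bears the cyanomethyl group. N6-N7 drops to a single bond. C4-C9, a triple bond in the alkyne, is a double bond in the product. The product `C[N:6]1[CH:9]=[C:4](CC#N)[N:1](C(=O)CC#N)[N:7]1C` is drawn with no formal charges. It is a five-membered ring of N6, N7, N1, C4 and C9, with three adjacent nitrogens and one carbon-carbon double bond. Every structure stays as optimised in the gas phase; a solvent model changes the energy alone; the zero of every barrier is the separated molecules; the barriers told here are electronic energies, all at B3LYP-D3(BJ)/def2-SVP. For this step a barrier of 2.0 kcal/mol in the gas phase stands beside one of 4.7 kcal/mol in a conductor-like polarizable continuum model of toluene, and the shift is +2.7 kcal/mol. In the class as counted, 406 steps, the median of the shifts is +2.0 kcal/mol, and +0.8 kcal/mol to +3.3 kcal/mol is the span of eight in ten; this step belongs to those counted and lies within that span. With a further step of the class in view, add 2.0 kcal/mol to the value in the gas phase, and the result estimates that step's barrier in the conductor-like model of toluene; the margin on that is 1.3 kcal/mol, the span's greatest distance from the median; that margin is on the change of medium alone; with 1.3 kcal/mol of margin on 2.0 kcal/mol, eight cases of ten share the sign of the shift, while its size runs from +0.8 kcal/mol to +3.3 kcal/mol. On the present step 2.0 kcal/mol plus 2.0 kcal/mol comes out at 4.0 kcal/mol; the barrier computed in the conductor-like model of toluene is 4.7 kcal/mol; the gap, 0.7 kcal/mol, lies inside the margin; the barrier in the gas phase, left as it is, lies 2.7 kcal/mol from the value computed in the conductor-like model of toluene.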